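Let us begin with the bonds that have to be made and broken, and you can read them off this reaction: `C/[N:4]=[C:8](\C)[O:3][c:6]1cccc(F)c1>>C[N:4]([C:8](C)=[O:3])[c:6]1cccc(F)c1`. As drawn, from left to right, this step is a Chapman rearrangement.

What stands on the left? An imidate. C8 carries a methyl group and is joined to O3 by a single bond and to N4 by a double bond. N4 bears a methyl group of its own. O3 links C8 to C6, and C6 is a carbon of an aromatic ring. What stands on the right? An amide. C8 keeps its methyl group, O3 is now doubly bonded to C8 and has no other partner, and N4 holds three carbons: its methyl carbon, C8 and C6.

So which bonds change? C6-N4 forms, between two atoms that share no bond in the reactant. C6-O3 breaks. O3-C8 rises to a double bond. C8-N4 drops to a single bond. That makes one bond made, one bond broken, and two bonds that change their order. Count the atoms on both sides and you find the same set, so reactant and product are isomers.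

What actually travels? The aryl group, which leaves O3 and arrives at N4, attached through C6 at both ends of the step. Both methyl groups stay where they are, one on N4 and one on C8.

What does this step bear at the reacting atoms? Start with C6. The two ring carbons next to it each bear hydrogen, so neither ortho position carries a substituent. The one substituent on the ring is a fluorine atom, and it stands meta to C6. N4 bears the methyl group throughout, and C8 bears its own methyl group throughout. O3 bears nothing beyond the atoms already named.

Now you have the structures and the four bonds in view. How high is the saddle point between these two structures, how far have C6-N4 and C6-O3 come when the path crosses it, and where does this step stand among its like?

Counted from the minimum at the reactant end of the path, the energies are electronic, at B3LYP-D3(BJ)/def2-SVP in the gas phase; how far a bond has come is measured by the share made of its change in Wiberg bond order from end to end of the path. The step has a barrier of 39.6 kcal/mol and a reaction energy of -19.0 kcal/mol. The saddle point in numbers: C6-N4 1.81 Å (bond order 0.52) and C6-O3 1.68 Å (bond order 0.59). On the mean the two forming and breaking bonds have come 45% of their way at the saddle point; the 111 steps of its class computed alike show a median of 46%, eight of ten between 45% and 47%: this step lies at the lower edge of that span, within a point of its end. Of these steps the half with a reaction energy of -18.7 kcal/mol or under has its saddle points at a median of 46%, the other half at 46%: within a point of each other: in this class the two halves do not part; this step is of the more downhill half. Three classes, computed alike and ordered by their median reaction energies, each with that median and, behind it, the median of how far the bonds have come at its saddle points: a retro-Diels-Alder loss of dinitrogen from the bicyclic adduct of an azine and an alkene, 208 steps: -35.3 kcal/mol, 39%; this step's class, 111 steps: -18.7 kcal/mol, 46%; a [1,5]-sigmatropic shift of an acyl group around a cyclopentadiene ring, 97 steps: -1.7 kcal/mol, 50%. Eight of ten or more of the steps of this step's class keep within one point of its median; allow for as much on a next step of the class.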